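Which bonds have to be made in `C[C:2]#[N+:8][CH2-:3].C[C:4]1=[CH:9]C1>>C[C:2]1=[N:8][CH2:3][C@H:9]2C[C@@:4]12C`? Two new bonds form, C2-C4 and C3-C9, and each joins a carbon of one molecule to a carbon of the other. No bond breaks as drawn. C4-C9 drops to a single bond.

As drawn, from left to right, this step is a 1,3-dipolar cycloaddition of a nitrile ylide to an alkene.

What does the nitrile ylide bring to the step? It offers a chain of three atoms: C2, N8 and C3. C2 stands at one end, with a triple bond to N8 and a methyl group as its one substituent. N8 stands in the middle, carries the formal positive charge and bears no group of its own. C3 stands at the other end as a methylene carbon, with the formal negative charge and two hydrogens.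

What does the alkene bring? The alkene is a three-membered ring with a double bond in it, and the third ring atom is a methylene carbon. That methylene carbon is bonded to both C4 and C9. C4 bears a methyl group, and C9 bears one hydrogen.

Which end meets which? The methyl-bearing end of the ylide, C2, meets the methyl-bearing carbon of the alkene, C4, and C2-C4 forms between them. The methylene end, C3, meets C9, the carbon with the hydrogen, and C3-C9 closes the new ring. The two methyl groups therefore end up on neighbouring carbons.

What stands at the end of the step? The product contains a five-membered ring fused to a three-membered ring. The atoms C2, N8, C3, C9 and C4 run round the new ring. C2 keeps its methyl group and now has a double bond to N8. C3 is a methylene carbon between N8 and C9. C9 keeps its hydrogen. C4 has four carbon neighbours: its methyl group, C2, C9 and the ring methylene carbon. The ring of the alkene survives, and C4-C9 is the bond it shares with the new ring. C4 and C9 are drawn as stereocentres, and the formal charges of the ylide are gone.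

How far a bond has come means the share that it has made of its change in Wiberg bond order between the path's two ends; energies are electronic, at B3LYP-D3(BJ)/def2-SVP, in the gas phase, counted from the complex of the two partners. The step has a barrier of 6.3 kcal/mol and a reaction energy of -90.5 kcal/mol. The saddle point has C2-C4 at 2.49 Å (bond order 0.18) and C3-C9 at 2.61 Å (bond order 0.17).

At the saddle point the two forming bonds have come 17% of their way on the mean; its class, 166 steps computed alike, has a median of 23%, with eight of ten from 17% to 27%: this step lies at the lower edge of that span, within a point of its end. Halved at the median of their reaction energies, -61.9 kcal/mol, these steps show a median of 22% at the saddle points of the more downhill half and of 24% in the other half: in this class the bonds have come less far at the saddle points of the more downhill steps; this step is of the more downhill half. Three classes computed alike, in the order of their median reaction energies, each with that median and with the median of how far the bonds have come at its saddle points: this step's own class, 166 steps: -61.9 kcal/mol, 23%; 36 steps of the kind a transfer of two hydrogens from an amine borane to an imine: -19.1 kcal/mol, 38%; 44 steps of the kind a loss of carbon dioxide from a 1,3,4-oxathiazol-2-one to a nitrile sulfide: +8.6 kcal/mol, 62%. A next step of this step's class has 6 points to allow for around the class's median: eight of ten or more of its steps keep within that; less far the more downhill that next step is. For steps of this kind the more reliable ωB97M-V/def2-TZVP puts the reaction energy about 8 kcal/mol lower than B3LYP-D3(BJ)/def2-SVP does, which would make it about -98 kcal/mol for this step. At ωB97M-V/def2-TZVP the median reaction energy for this step's class would be about -70 kcal/mol in place of -61.9 kcal/mol. At ωB97M-V/def2-TZVP the median reaction energy for the loss of carbon dioxide from a 1,3,4-oxathiazol-2-one to a nitrile sulfide would be about +18 kcal/mol in place of +8.6 kcal/mol.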